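Class, here is today's step, with its reacting atoms numbered: `C/C=[C:2](/N)[C:8](=[C:3](N)N)[NH2:1]>>C/C=[C:2](/N)[C:3](N)(N)[C-:8]=[NH2+:1]`. The forecaster pictured a shift of a vinyl group between two neighbouring carbons. C2 would leave C8 and would attach to C3 across their double bond.

Read the drawing along with that thought. C3-C2 forms and C8-C2 breaks. C8-C3 drops to a single bond, and C8-N1 rises to a double bond. On the right-hand side, C3 carries two amino groups and the alkenyl carbon C2, while C8 bears a formal negative charge next to the positively charged N1.

What would all this cost? The forecaster reasoned that the reactant would enjoy strong conjugation of its amino lone pairs with the double bond. The forecaster judged that the product would still be a carbene, even with one amino nitrogen beside it. The step should therefore be strongly uphill. The vinyl group could bridge C8 and C3 through its pi system, and that should ease the shift somewhat compared with a plain alkyl group. The forecaster concluded that the uphill character would outweigh this help and would set the barrier.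

And what should the crossing look like? A strongly uphill step should have a transition state resembling the carbene. The forecaster inferred that it would be late. The new C3-C2 bond should be fairly well formed, and C8-C2 should be largely broken. The forecaster expected C2 to bridge asymmetrically, with the breaking bond the longer of the two.

Now you open the calculation. What follows is electronic energy at ωB97M-V/def2-TZVP on geometries from B3LYP-D3(BJ)/def2-SVP in the gas phase wherever nothing else is named, with each barrier counted from the minimum at the reactant end of the path. The crossing carries a single imaginary frequency of 575i cm-1, and the path runs in one stage. At that point C2, C3 and C8 form a three-membered ring, and C8-N1 lies outside it.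

What does the whole step cost? The calculation gives a reaction energy of 40.7 kcal/mol in electronic energy between the minima at the two ends of the path at ωB97M-V/def2-TZVP//B3LYP-D3(BJ)/def2-SVP in the gas phase. And how high is the pass on the way there? The computed answer is a barrier of 66.0 kcal/mol in electronic energy above the minimum at the reactant end of the path at ωB97M-V/def2-TZVP//B3LYP-D3(BJ)/def2-SVP in the gas phase. The blind forecast of 58.0 kcal/mol for the barrier in electronic energy above the minimum at the reactant end of the path at ωB97M-V/def2-TZVP//B3LYP-D3(BJ)/def2-SVP in the gas phase was 8.0 kcal/mol too low.

Next, take the bond that is lost. The optimised structures have a C8-C2 distance of 1.48 Å at the reactant end of the path and a C8-C2 distance of 1.90 Å at the transition state. The forecast of 1.95 Å for C8-C2 was 0.05 Å too long, which counts as a hit.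

Now take the new bond. Set a C3-C2 distance of 1.54 Å at the product end of the path beside a C3-C2 distance of 1.88 Å at the transition state. The forecast of 1.80 Å for C3-C2 was 0.08 Å too short, which counts as a hit. Put the two distances next to each other, and you find that C3-C2 at the transition state, 1.88 Å, and C8-C2, 1.90 Å, are about the same. How do the two bonds share the motion across the pass? C3-C2 makes up 42% of the stretching of the two forming and breaking bonds in the imaginary mode, and C8-C2 makes up 58% of the stretching of the two forming and breaking bonds in the imaginary mode.

You need one more convention for the electrons: the charges are IAO charges and the bond orders are of Wiberg's kind, in the IAO basis, at B3LYP-D3(BJ)/def2-SVP. Where does the charge go? Look at the three ring atoms one at a time. The atom that loses the vinyl group has C8 with a charge of -0.09 e at the reactant end of the path, and you pair that with C8 with a charge of -0.22 e at the transition state. The migrating carbon shows C2 with a charge of 0.09 e at the reactant end of the path and C2 with a charge of 0.08 e at the transition state. Its new partner shows C3 with a charge of 0.23 e at the reactant end of the path and C3 with a charge of 0.26 e at the transition state.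

How far have the bonds come? At the migrating carbon you find a bond order of 0.49 for C3-C2 and a bond order of 0.44 for C8-C2. Around C8 there are a bond order of 1.28 for C8-N1 and a bond order of 1.19 for C8-C3. Measured as progress, C3-C2 has made 51% of its change in bond order, and C8-C2 has made 59% of its change in bond order. For the pair, on average the two forming and breaking bonds stand at 55% of their change in bond order. Concerning position along the path, the blind forecast that the transition state would be late does not hold: the transition state is central.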